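`CCOC(=O)[C:2]1=[CH:4][O:6][C:3]1(C)C>>CCOC(=O)[C:2]([CH:4]=[O:6])=[C:3](C)C`

`C[C:3]1(C)[O:6][CH:4]=[C:2]1C(=O)C(F)(F)F>>C[C:3](C)=[C:2](C(=O)C(F)(F)F)[CH:4]=[O:6]`

The pair shown is made of two reactions of a single class: from left to right as drawn, a four-electron ring opening of a 2H-oxete each time.

Same in both: the left-hand side is a four-membered ring holding one oxygen atom and one double bond, and the right-hand side is an open chain. Going round the ring on the left: C2, C4, O6, C3, and back to C2. C2 and C4 share the ring double bond, C4 carries one hydrogen, and C3 carries two methyl groups. O6-C3 is the one bond that breaks, and it is gone on the right. O6-C4 rises to a double bond, and C4 is an aldehyde carbon on the right-hand side. C2-C3 rises to a double bond, with the two methyl groups at its C3 end. C4-C2 drops to a single bond.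

The one group that is changed stands on C2: the ethoxycarbonyl group in the ethoxycarbonyl member, the trifluoroacetyl group in the trifluoroacetyl member. Each is attached through its carbonyl carbon. That places it directly on an atom whose bonds change, on both sides of the reaction. On the left C2 is the ring carbon bonded to C3 and C4. On the right C2 is the carbon that joins the aldehyde group to the double bond with C3.

Reactants and products keep the structures optimised at B3LYP-D3(BJ)/def2-SVP, at whichever level their energy is computed; two reaction energies within 1.0 kcal/mol of each other are too close to call; otherwise the more negative one is named as the lower; gas phase and electronic energy are common to the four reaction energies; right-hand side less left-hand side, taken between the reactant and the product, each at its lowest located minimum: that is either member's reaction energy.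

Taken at B3LYP/def2-SVP, the reaction energy is -17.8 kcal/mol in the ethoxycarbonyl member's case and -12.3 kcal/mol in the trifluoroacetyl member's: a difference of 5.5 kcal/mol, and the ethoxycarbonyl member lies lower.

For the reaction energy at B3LYP-D3(BJ)/def2-SVP the calculation returns -18.7 kcal/mol for the ethoxycarbonyl member and -13.3 kcal/mol for the trifluoroacetyl member; the difference comes to 5.4 kcal/mol, and the lower value belongs to the ethoxycarbonyl member.

The trifluoroacetyl member's reaction energy less the ethoxycarbonyl member's equals the energy of an exchange on paper, in which the trifluoroacetyl member's reaction runs forwards and the ethoxycarbonyl member's backwards.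

Putting B3LYP-D3(BJ)/def2-SVP in place of B3LYP/def2-SVP shifts the ethoxycarbonyl member's reaction energy by -0.9 kcal/mol and the trifluoroacetyl member's by -1.0 kcal/mol; the difference reads +5.5 kcal/mol at B3LYP/def2-SVP and +5.4 kcal/mol at B3LYP-D3(BJ)/def2-SVP and so changes by 0.1 kcal/mol.

Within the class (368 counted pairs from 264 reactions), a reaction energy shifts by 0.6 kcal/mol in the median, a difference by 0.3 kcal/mol (sizes only); eight in ten differences change by 0.6 kcal/mol at most; a lower member can be named at B3LYP/def2-SVP in 310 pairs: at B3LYP-D3(BJ)/def2-SVP the same member is lower in 297, the other in none, and the call is too close in 13; this pair is part of that count.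

On a further pair from this class, the difference at B3LYP/def2-SVP serves as the estimate at B3LYP-D3(BJ)/def2-SVP, to within 0.6 kcal/mol eight times out of ten; in 297 of the 310 ranked pairs the lower member stays the same; single reaction energies are shifted at least twice as much, 0.6 kcal/mol against 0.3 kcal/mol in the median; whether either level is right in itself, these counts do not say.

In this pair the difference changes by 0.1 kcal/mol, within the rule's 0.6 kcal/mol; the ethoxycarbonyl member stays the lower member, at B3LYP/def2-SVP and at B3LYP-D3(BJ)/def2-SVP.

How often such an estimate holds was counted on some computed cases of the class; for further cases it may hold less often.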